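How high is the barrier of this step, and what does its transition state look like?

The forecaster thought of a poorly matched pairing the moment it saw the structures. Let us put those structures in front of us, with the reacting atoms labelled: `FC(F)(F)[C:6](=[CH2:7])/[CH:5]=[CH:4]/CCC/[CH:1]=[CH:9]/Cl>>FC(F)(F)[C:6]1=[CH:5][C@H:4]2CCC[C@@H:1]2[C@@H:9](Cl)[CH2:7]1`.

As drawn, from left to right, this step is an intramolecular Diels-Alder reaction.

Before any energy comes in, walk along the chain of the reactant. The methylene end C7 is double-bonded to C6, and C6 bears the trifluoromethyl group. C6 is joined to C5, and C5 is double-bonded to C4, which completes the diene. From C4, three methylene groups run to C1. C1 is double-bonded to C9, and C9 bears the chlorine.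

Now compare the two sides of the arrow. Two bonds form, C7-C9 and C4-C1. In the drawn product, C6-C5 rises to a double bond, while C7-C6, C5-C4 and C9-C1 each drop to a single bond. The product holds a five-membered ring fused to a six-membered ring, and the three methylene groups end up in the five-membered ring.

With that much on the table, follow the forecaster, who had only these drawings to go on. The forecaster reasoned that the trifluoromethyl group would draw electron density out of the diene. It expected the chlorine to be only a weak perturbation. The forecaster concluded that little donor-acceptor polarization would be there to lower the barrier. The reaction would have to rely on the entropic help of the tether. A barrier of the kind an unactivated reaction needs was what the forecaster expected.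

The two new bonds came next. The forecaster reasoned that the tether would force C4 and C1 into proximity, and that C4-C1 should be the shorter and more developed bond. C7-C9 joins the two free termini, and it was expected to stay longer. The forecaster thought that the chlorine on C9 would favour a longer distance there. It thought that partial stabilization of charge at C7 would favour the same. Both bonds should still be distant from their final lengths, with the alkenes already pyramidalizing. The forecaster concluded that the transition state should be central.

Now we can open the calculation, and we take the questions in the same sequence. One convention comes first: unless the sentence names something else, read every energy as electronic energy at ωB97M-V/def2-TZVP on geometries from B3LYP-D3(BJ)/def2-SVP in the gas phase and every barrier as measured from the reactant at its lowest located minimum.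

Begin with the height of the climb. The calculation gives a barrier that comes to 28.9 kcal/mol above the reactant at its lowest located minimum, in electronic energy at ωB97M-V/def2-TZVP//B3LYP-D3(BJ)/def2-SVP in the gas phase. The blind forecast of 27.0 kcal/mol for the barrier in electronic energy above the reactant at its lowest located minimum at ωB97M-V/def2-TZVP//B3LYP-D3(BJ)/def2-SVP in the gas phase lies 1.9 kcal/mol under the calculated value and counts as a hit. For the step as a whole, from one end to the other, there is a reaction energy that comes to -40.5 kcal/mol between the reactant and the product, each at its lowest located minimum, in electronic energy at ωB97M-V/def2-TZVP//B3LYP-D3(BJ)/def2-SVP in the gas phase.

Next, go to the saddle point and put a ruler on the new bonds, one at a time. The optimised structure has C7-C9 measuring 2.25 Å at the transition state. The forecast of 2.40 Å for C7-C9 is 0.15 Å longer than the calculated value and counts as a hit. The other new bond appears as C4-C1 measuring 2.24 Å. The forecast of 2.15 Å for C4-C1 is 0.09 Å shorter than the calculated value and counts as a hit. Set side by side, C7-C9 at the transition state, 2.25 Å, and C4-C1, 2.24 Å, are about the same. For scale, look at the far end of the path, which has C7-C9 measuring 1.53 Å at the product end of the path and C4-C1 measuring 1.54 Å.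

Bond orders come next, and with them one more convention: by bond order is meant the Wiberg bond order in the IAO basis, by charge the IAO charge, at B3LYP-D3(BJ)/def2-SVP. At the saddle point, the new bonds appear as C7-C9 with a bond order of 0.36 at the transition state and C4-C1 with a bond order of 0.33. The bond order of C7-C9 at the transition state, 0.36, and that of C4-C1, 0.33, are about the same. Within the old diene, the same structure has C6-C5 with a bond order of 1.32 at the transition state, C7-C6 with a bond order of 1.49 and C5-C4 with a bond order of 1.50. The chlorinated double bond stands as C9-C1 with a bond order of 1.50.

That leaves your second question, how far along the saddle point lies. C7-C9 has covered 36% of the way to its product bond order, and C4-C1 has covered 34% of the way to its product bond order. At the transition state, C7-C9 and C4-C1 are about equally far along. The structure carries a synchronicity of 0.97 at the transition state. On average the two forming bonds stand at 35% of their change in bond order at the transition state. The path runs in one stage. The blind forecast that the transition state would be central does not hold: the saddle point is early.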